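Student: In `O=[C:1]([CH:7]=[N+:9]=[N-:4])[CH2:6]COC(F)(F)F>>[N:4]#[N:9].O=[C:1]=[CH:7][CH2:6]COC(F)(F)F`, which bonds change, and how high is the barrier?

Tutor: Let us begin with the groups around the reacting atoms, as the left-hand structure, `[N-:4]=[N+:9]=[CH:7][C:1](=O)[CH2:6]COC(F)(F)F`, draws them. C1 is a carbonyl carbon, and besides its oxygen it has two carbon neighbours, C7 and C6. C7 bears one hydrogen and the diazo group: N9 is attached to C7, carries the formal positive charge and links on to N4, which carries the formal negative charge. C6 is a methylene carbon. C6 is bonded to a second methylene carbon, that carbon is bonded to an oxygen, and that oxygen holds the trifluoromethyl group.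

Now read across to the right-hand side, where two molecules stand: dinitrogen, `[N:4]#[N:9]`, and `O=[C:1]=[CH:7][CH2:6]COC(F)(F)F`, a ketene. Follow the atoms one at a time. In the ketene, C6 is attached to C7, whereas on the left it is attached to C1. So the chain moves from the carbonyl carbon to the neighbouring carbon: C6-C7 forms and C6-C1 breaks. C7 also parts from the diazo nitrogen, so C7-N9 breaks, and N9 and N4 leave as a molecule of their own. C7 keeps its hydrogen and C1 keeps its oxygen. C1-C7 rises to a double bond, which leaves C1 with two double bonds, one to its oxygen and one to C7. Between the two nitrogens, N9-N4 becomes the triple bond of dinitrogen. The second methylene, the chain oxygen and the trifluoromethyl group travel along with C6, and their bonds stay as drawn. All of this belongs to a single step with one saddle point.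

How high is that saddle point? No structure was relaxed in a solvent: each number there rests on single points at the gas-phase geometries and is set against the gas phase; energies are electronic, at B3LYP-D3(BJ)/def2-SVP, the barrier counted from the minimum at the reactant end of the path; 0.5 kcal/mol or less counts as about the same. The calculation finds a barrier of 44.9 kcal/mol in the gas phase for this step. The conductor-like model lowers the barrier by 0.5 kcal/mol in acetonitrile and lowers it by 0.3 kcal/mol in toluene: both count as about the same as in the gas phase. SMD raises the barrier by 0.3 kcal/mol in acetonitrile and raises it by 0.8 kcal/mol in toluene: the first counts as about the same as in the gas phase. Between the conductor-like model and SMD the barrier differs most for toluene: by 1.1 kcal/mol, SMD's being the higher. Charges are IAO charges. The labelled atoms are the carbonyl carbon C1, the methylene carbon C6, the diazo carbon C7 and the two diazo nitrogens N9 and N4; C6-C7 forms, C6-C1 and C7-N9 break, C1-C7 rises to a double bond, and N9-N4 becomes a triple bond. At the transition state the labelled atoms bear 0.35 e less charge, signs aside, than at the reactant end of the path. Of every 100 steps computed alike whose labelled atoms bear over 0.10 e less charge, signs aside, at the transition state, acetonitrile in the conductor-like model lowers the barrier in 31, leaves it about the same in 38 and raises it in 31: this step is one of the 38 with about the same barrier; in SMD acetonitrile leaves this step's barrier about the same. With the geometries unchanged, a better level, ωB97M-V/def2-TZVP, gives this step a gas-phase barrier of 34.7 kcal/mol.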